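Notes on `C[C@H:5]1[O:3][C:6](=O)[CH2:4][CH:2]=[C:7]1c1cccc([N+](=O)[O-])c1>>C/[CH:5]=[C:7](\c1cccc([N+](=O)[O-])c1)[CH:2]=[CH2:4].O=[C:6]=[O:3]`: C4-C6 and C5-O3 have to break, and those are the two bonds lost. C4-C2 rises to a double bond. C7-C5 rises to a double bond. O3-C6 rises to a double bond. C2-C7 drops to a single bond. Reading the left side: a six-membered ring of C5, O3, C6, C4, C2 and C7, with a methyl group on C5, a carbonyl oxygen on C6 and the nitrophenyl ring on C7. On the right side, C6 leaves with both its oxygens as carbon dioxide, and the four carbons C4, C2, C7 and C5 remain as a chain, the diene `C=C/C(=C/C)c1cccc([N+](=O)[O-])c1`.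

The step drawn here, read from left to right, is a retro-hetero-Diels-Alder loss of carbon dioxide from a 3,6-dihydro-2-pyranone to a diene.

The saddle point and the minima on both sides were optimised at B3LYP-D3(BJ)/def2-SVP, and each other level below is a single point on those geometries. How high is the saddle point above the reactant at each level? How far apart do the numbers lie from level to level, for the barrier and for the reaction energy? The level is B3LYP-D3(BJ)/def2-SVP in the gas phase and the energies are given in electronic energy, unless something else is named; a barrier is counted from the reactant at its lowest located minimum.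

Start with the geometry's own level, where the calculation finds a barrier of 37.1 kcal/mol in electronic energy above the reactant at its lowest located minimum at B3LYP-D3(BJ)/def2-SVP in the gas phase. The next single point keeps the basis set and swaps the functional, and it shows a barrier of 42.1 kcal/mol in electronic energy above the reactant at its lowest located minimum at PBE0-D3(BJ)/def2-SVP//B3LYP-D3(BJ)/def2-SVP in the gas phase. Then comes one functional on two basis sets, and the first of those single points shows a barrier of 45.8 kcal/mol in electronic energy above the reactant at its lowest located minimum at M06-2X/6-31G(d)//B3LYP-D3(BJ)/def2-SVP in the gas phase. The second shows a barrier of 43.5 kcal/mol in electronic energy above the reactant at its lowest located minimum at M06-2X/def2-TZVP//B3LYP-D3(BJ)/def2-SVP in the gas phase. The last two levels share a basis set, and the first of them shows a barrier of 41.3 kcal/mol in electronic energy above the reactant at its lowest located minimum at ωB97X-D/def2-TZVP//B3LYP-D3(BJ)/def2-SVP in the gas phase. The other shows a barrier of 42.3 kcal/mol in electronic energy above the reactant at its lowest located minimum at ωB97M-V/def2-TZVP//B3LYP-D3(BJ)/def2-SVP in the gas phase.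

Now the product side, with the diene and carbon dioxide as separate molecules, in the same order of levels. The geometry's own level has a reaction energy in electronic energy between the separate, relaxed molecules of the two sides at B3LYP-D3(BJ)/def2-SVP in the gas phase that comes to 3.6 kcal/mol. Next stands a reaction energy in electronic energy between the separate, relaxed molecules of the two sides at PBE0-D3(BJ)/def2-SVP//B3LYP-D3(BJ)/def2-SVP in the gas phase that comes to 10.2 kcal/mol. The pair on one functional has a reaction energy in electronic energy between the separate, relaxed molecules of the two sides at M06-2X/6-31G(d)//B3LYP-D3(BJ)/def2-SVP in the gas phase that comes to 8.9 kcal/mol. Its partner has a reaction energy in electronic energy between the separate, relaxed molecules of the two sides at M06-2X/def2-TZVP//B3LYP-D3(BJ)/def2-SVP in the gas phase that comes to 2.4 kcal/mol. The closing pair opens with a reaction energy in electronic energy between the separate, relaxed molecules of the two sides at ωB97X-D/def2-TZVP//B3LYP-D3(BJ)/def2-SVP in the gas phase that comes to 0.7 kcal/mol. Its partner has a reaction energy in electronic energy between the separate, relaxed molecules of the two sides at ωB97M-V/def2-TZVP//B3LYP-D3(BJ)/def2-SVP in the gas phase that comes to 2.8 kcal/mol.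

Now each barrier set against the geometry's own level, in the order used above. With the basis set kept, going from B3LYP-D3(BJ)/def2-SVP to PBE0-D3(BJ)/def2-SVP//B3LYP-D3(BJ)/def2-SVP, in electronic energy in the gas phase, raises the barrier, counted from the reactant at its lowest located minimum, by 5.0 kcal/mol. For the first of the pair on one functional, going from B3LYP-D3(BJ)/def2-SVP to M06-2X/6-31G(d)//B3LYP-D3(BJ)/def2-SVP, in electronic energy in the gas phase, raises the barrier, counted from the reactant at its lowest located minimum, by 8.8 kcal/mol. For its partner, going from B3LYP-D3(BJ)/def2-SVP to M06-2X/def2-TZVP//B3LYP-D3(BJ)/def2-SVP, in electronic energy in the gas phase, raises the barrier, counted from the reactant at its lowest located minimum, by 6.5 kcal/mol. In the closing pair, going from B3LYP-D3(BJ)/def2-SVP to ωB97X-D/def2-TZVP//B3LYP-D3(BJ)/def2-SVP, in electronic energy in the gas phase, raises the barrier, counted from the reactant at its lowest located minimum, by 4.2 kcal/mol. Closing the round, going from B3LYP-D3(BJ)/def2-SVP to ωB97M-V/def2-TZVP//B3LYP-D3(BJ)/def2-SVP, in electronic energy in the gas phase, raises the barrier, counted from the reactant at its lowest located minimum, by 5.2 kcal/mol.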